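Which bonds have to be made and which have to be broken in `O=[C:5]=[C:6](Cl)Cl.CC(=O)N(C)[C:8]#[C:9]C(F)(F)F>>CC(=O)N(C)[C:8]1=[C:9](C(F)(F)F)[C:6](Cl)(Cl)[C:5]1=O`, and between which labelled atoms?

The step drawn here, read from left to right, is a [2+2] cycloaddition of a ketene with an alkyne to a cyclobutenone.

C6-C9 and C5-C8 are the two new bonds on the product side. The bonds lost are not whole bonds: C6-C5 drops to a single bond, and C8-C9, a triple bond on the left, stands as a double bond on the right.

The left side holds two molecules. The first is dichloroketene, `O=[C:5]=[C:6](Cl)Cl`. Its carbon C5 is double-bonded to oxygen and to C6, and C6 bears two chlorine atoms. The second molecule, `CC(=O)N(C)[C:8]#[C:9]C(F)(F)F`, is an alkyne with a different substituent on each end. C8 bears a nitrogen atom, and that nitrogen carries a methyl group and an acetyl group. C9 bears a trifluoromethyl group.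

The right side holds one molecule, `CC(=O)N(C)[C:8]1=[C:9](C(F)(F)F)[C:6](Cl)(Cl)[C:5]1=O`. It contains one four-membered ring. Going round that ring, the atoms are C5, C6, C9 and C8, and C8 closes back onto C5. C5 is the ketone carbon of the product, with the carbonyl oxygen outside the ring. C6 has four single bonds, to its two chlorine atoms, to C5 and to C9. The ring double bond joins the carbon that bears the nitrogen to the carbon that bears the trifluoromethyl group.

All energies are electronic energies in the gas phase; reaction energies are differences between the separate, relaxed molecules of the two sides; the two levels differ in how the energy is computed, not in the structures: the geometries are those of B3LYP-D3(BJ)/def2-SVP. For this step the calculation gives a reaction energy of -60.7 kcal/mol at B3LYP-D3(BJ)/def2-SVP and of -58.1 kcal/mol at ωB97M-V/def2-TZVP; the shift is +2.6 kcal/mol. In this class, with 108 steps counted, the shift has its median at +2.4 kcal/mol; +0.3 kcal/mol to +3.7 kcal/mol holds eight of ten; among those counted, this step lies inside that span. For a further step of this class, add 2.4 kcal/mol to the value at B3LYP-D3(BJ)/def2-SVP, and the result estimates that step's reaction energy at ωB97M-V/def2-TZVP, give or take 2.1 kcal/mol, as far as that span reaches from the median; the margin tells how well the one level can stand in for the other in this class, not how accurate either is; 2.1 kcal/mol of margin on a median of 2.4 kcal/mol is more than half: what carries to a further step is the direction of the shift more than its size. Applied to this step, the rule turns -60.7 kcal/mol into -58.3 kcal/mol (plus 2.4 kcal/mol); the value computed at ωB97M-V/def2-TZVP is -58.1 kcal/mol, a gap of 0.2 kcal/mol, inside the margin; without the median shift the two values lie 2.6 kcal/mol apart.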